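`COC(=O)[N-:4]/[N+:9](C)=[N:6]/C.c1cc([C:5]#[CH:8])co1>>COC(=O)[N:4]1[N:9](C)[N:6](C)[C:5](c2ccoc2)=[CH:8]1`

`COC(=O)[N-:4]/[N+:9](C)=[N:6]/C.COC[C:5]#[CH:8]>>COC[C:5]1=[CH:8][N:4](C(=O)OC)[N:9](C)[N:6]1C`

Read from left to right, both reactions drawn here are of one class: each is a 1,3-dipolar cycloaddition of an azimine to an alkyne.

One swap separates the two drawings: the group on C5 of the alkyne is a 3-furyl group in the 3-furyl member and a methoxymethyl group in the methoxymethyl member. The azimine is identical in both. It is an open chain of three nitrogens, N6, N9 and N4. N6 carries a methyl group and is double-bonded to N9, which carries another methyl group and the formal positive charge. N4 carries the formal negative charge and a methoxycarbonyl group. Each alkyne is terminal: C5 and C8 are triple-bonded, and C8 carries a hydrogen. In the 3-furyl member, C5 is bonded to a furan ring through a ring carbon that has no bond to the ring oxygen. In the methoxymethyl member, C5 is bonded to a methylene carbon, which is bonded to the oxygen of a methoxy group. Two bonds form in both reactions, N6-C5 and N4-C8, and none is drawn as breaking. N6-N9 drops to a single bond, and C5-C8 is drawn as a double bond in the product. The varied group therefore sits directly on an atom that gains a bond, with its point of attachment at C5 in reactant and product. Each product is a neutral ring of five atoms, running N4, N9, N6, C5, C8. N4 keeps its methoxycarbonyl group, N9 and N6 keep their methyl groups, and C8 keeps its hydrogen.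

A gap is called only where it is larger than 1.0 kcal/mol; the numbers compared are electronic energies at B3LYP-D3(BJ)/def2-SVP; both media use one set of geometries, optimised in the gas phase; the zero of both barriers is the separated molecules.

In the gas phase the calculation gives 6.2 kcal/mol for the 3-furyl member and 5.7 kcal/mol for the methoxymethyl member; with 0.5 kcal/mol between the two, the barriers are too close to call.

The 3-furyl member's barrier stands at 11.5 kcal/mol and the methoxymethyl member's at 10.4 kcal/mol in a conductor-like polarizable continuum model of acetonitrile: the methoxymethyl member has the lower barrier, by 1.1 kcal/mol.

The change from the gas phase to the conductor-like model of acetonitrile moves the 3-furyl member's barrier by +5.3 kcal/mol and the methoxymethyl member's by +4.7 kcal/mol; the methoxymethyl member's barrier less the 3-furyl member's makes a gap of -0.5 kcal/mol before the change and of -1.1 kcal/mol after, a move of 0.6 kcal/mol.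

For the 354 pairs counted in this class, which 297 reactions make up, a single barrier moves by a median of 3.7 kcal/mol, the gap of a pair by a median of 1.1 kcal/mol, signs left aside; eight of ten gaps stay within 2.1 kcal/mol; the order that is called in the gas phase, in 213 pairs, stands in the conductor-like model of acetonitrile in 173, is turned round in 2 and is too close to call in 38; the class's count takes in this pair too.

Should a further pair of this class come up, the estimate of the gap in the conductor-like model of acetonitrile is the gap in the gas phase, to within 2.1 kcal/mol in eight cases of ten; a single barrier is another matter: its median move, 3.7 kcal/mol, is at least twice the gap's, 1.1 kcal/mol; these numbers leave aside how near the continuum model comes to the truth.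

Here the gap moves by 0.6 kcal/mol, which is within the allowance of 2.1 kcal/mol; and an order that cannot be called in the gas phase is called in the conductor-like model of acetonitrile: the lower barrier is the methoxymethyl member's.

How often such an estimate holds was counted on some computed cases of the class; for further cases it may hold less often.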